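Which groups sit on the reacting atoms of `Clc1ccc([C:6]#[N+:1][S-:5])cc1.C[C:8]#[C:4]CO>>C[c:8]1[s:5][n:1][c:6](-c2ccc(Cl)cc2)[c:4]1CO`? C6 carries a chlorophenyl ring and is bonded to N1, which bears S5. On the alkyne, C8 carries a methyl group and C4 a hydroxymethyl group. What has to change? C6-C4 forms and S5-C8 forms. The ring of the product as drawn has five members.

The step drawn here, read from left to right, is a 1,3-dipolar cycloaddition of a nitrile sulfide to an alkyne.

What could anyone foresee from the drawing alone? The forecaster reasoned that the alkyne was unactivated and offered no strong electronic push. It reasoned that the weak nitrogen-sulfur bond and narrow frontier gap of the dipole would carry the reaction. The forecaster therefore expected the barrier of a reactive dipole adding to a plain alkyne. The forecaster reasoned that two pi bonds and the dipole would be traded for two new sigma bonds and an aromatic heterocycle. It expected a strongly negative reaction energy from a starting dipole of high energy.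

Any height needs a stated zero, and here barriers are counted from the separated molecules; unless something else is named they are given in electronic energy, in the gas phase, at ωB97M-V/def2-TZVP//B3LYP-D3(BJ)/def2-SVP. The saddle point then stands at a barrier in electronic energy above the separated molecules at ωB97M-V/def2-TZVP//B3LYP-D3(BJ)/def2-SVP in the gas phase that comes to 12.6 kcal/mol. On this height, the blind forecast of 10.0 kcal/mol for the barrier in electronic energy above the separated molecules at ωB97M-V/def2-TZVP//B3LYP-D3(BJ)/def2-SVP in the gas phase was 2.6 kcal/mol too low.

Is that the only height worth asking about? With zero-point energy included, the calculation has a barrier in electronic energy with zero-point energy above the separated molecules at ωB97M-V/def2-TZVP//B3LYP-D3(BJ)/def2-SVP in the gas phase that comes to 13.3 kcal/mol. The enthalpy scale carries a barrier in enthalpy above the separated molecules at ωB97M-V/def2-TZVP//B3LYP-D3(BJ)/def2-SVP in the gas phase that comes to 12.9 kcal/mol.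

A rate asks something else: the height that enters a rate constant includes the thermal motion of the molecules at a given temperature.

The harmonic treatment yields a barrier in free energy (harmonic, 1 atm) above the separated molecules at ωB97M-V/def2-TZVP//B3LYP-D3(BJ)/def2-SVP in the gas phase that comes to 26.3 kcal/mol. Does the handling of low modes matter? The treatment after Grimme yields a barrier in free energy (low modes after Grimme, 1 atm) above the separated molecules at ωB97M-V/def2-TZVP//B3LYP-D3(BJ)/def2-SVP in the gas phase that comes to 26.6 kcal/mol. And what of the standard state? The harmonic figure for that state is a barrier in free energy (harmonic, 1 M) above the separated molecules at ωB97M-V/def2-TZVP//B3LYP-D3(BJ)/def2-SVP in the gas phase that comes to 24.4 kcal/mol. The Grimme figure for it is a barrier in free energy (low modes after Grimme, 1 M) above the separated molecules at ωB97M-V/def2-TZVP//B3LYP-D3(BJ)/def2-SVP in the gas phase that comes to 24.7 kcal/mol.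

Where does the step lead? The path ends with a reaction energy in electronic energy between the minima at the two ends of the path at B3LYP-D3(BJ)/def2-SVP in the gas phase that comes to -69.7 kcal/mol. It also shows a reaction energy in electronic energy between the minima at the two ends of the path at ωB97M-V/def2-TZVP//B3LYP-D3(BJ)/def2-SVP in the gas phase that comes to -78.0 kcal/mol. The calculation adds a reaction energy in electronic energy between the separate, relaxed molecules of the two sides at ωB97M-V/def2-TZVP//B3LYP-D3(BJ)/def2-SVP in the gas phase that comes to -85.7 kcal/mol. The blind forecast of -86.0 kcal/mol for the reaction energy in electronic energy between the separate, relaxed molecules of the two sides at ωB97M-V/def2-TZVP//B3LYP-D3(BJ)/def2-SVP in the gas phase was 0.3 kcal/mol too low, which counts as a hit.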